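`c1c([c:5]c(c(c1)Oc1c(cccc1)Cl)Cc1n[nH]c(=O)[nH]1)OC[CH:8]=[CH2:2]`

How close do C2 and C5 stand at the transition state of this ring closure, and how high is that transition state? Let us put the step on the board: `c1c([c:5]c(c(c1)Oc1c(cccc1)Cl)Cc1n[nH]c(=O)[nH]1)OC[CH:8]=[CH2:2]>>c1cc(c(Cc2n[nH]c([nH]2)=O)[c:5]2c1OC[CH:8][CH2:2]2)Oc1c(Cl)cccc1`. Read left to right, the step is a six-membered ring closure by an aryl radical on an allyl group.

We begin with the left side. C5 is the radical carbon of the benzene ring in the middle of the molecule. One neighbour of C5 carries the allyloxy oxygen, and the other neighbour carries the methylene link to the five-membered heterocycle. The same ring also bears the chlorophenoxy group. In the allyl group, the oxygen is bonded to a methylene carbon, that carbon to C8, and C8 by a double bond to the terminal carbon C2.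

Now the right side. C2-C5 forms, and C2-C8 turns into a single bond. The radical carbon in the product is C8. The new ring runs through C5, C2, C8, the methylene carbon, the oxygen and the aryl carbon that carries it.

So we have two bonds to watch. How far apart are the carbons of the new bond at the transition state, and how long is the allyl bond there? The saddle point shows C2-C5 measuring 2.33 Å at the transition state, beside C2-C8 of length 1.35 Å in the transition state. The allyl double bond appears as C2-C8 measuring 1.32 Å at the start of the path. The finished ring has C2-C5 of length 1.51 Å at the path's product end, along with C2-C8 measuring 1.48 Å at the path's product end.

For the energies, the scale is gas-phase free energy (Grimme's treatment of low modes, at 298 K and 1 atm), from the minimum on the reactant side. The coordinates and energies were produced by OrbMol v2, which is a neural network potential.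

How high is the climb? We find a 6.3 kcal/mol barrier for this closure. And where does the step finish? The ring closure comes with a reaction energy of -36.2 kcal/mol between the minima at either end. The barrier comes from a single initial conformer. The potential aims to copy ωB97M-V with def2-TZVPD.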